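A: Start at the reactant end of the path, with the step as drawn: `C[C:1]1=[C:6](c2cccc([N+](=O)[O-])c2)[CH2:3][CH:9]=[CH:10][CH2:7]1>>C[c:1]1[c:6](-c2cccc([N+](=O)[O-])c2)[cH:3][cH:9][cH:10][cH:7]1.[H][H]`.
B: Read me the left side.
A: `C[C:1]1=[C:6](c2cccc([N+](=O)[O-])c2)[CH2:3][CH:9]=[CH:10][CH2:7]1` is a six-membered ring with two double bonds, C1-C6 and C9-C10. C1 carries the methyl group, and C6 carries a nitrophenyl ring.
B: And the two remaining ring atoms?
A: C3 and C7, both methylene carbons, opposite each other in the ring. C3 stands between C6 and C9, C7 between C10 and C1. H3 is one of the two hydrogens on C3, H7 one of the two on C7.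
B: What does the right side hold?
A: `C[c:1]1[cH:7][cH:10][cH:9][cH:3][c:6]1-c1cccc([N+](=O)[O-])c1`, a benzene ring with the methyl group and the nitrophenyl ring on neighbouring carbons, and `[H][H]`.
A: The step drawn here, read from left to right, is a loss of dihydrogen from a cyclohexa-1,4-diene to an arene.
B: Then which bonds are drawn as changing?
A: Two break, H3-C3 and C7-H7, and one forms, H3-H7. Both atoms of the new molecule come from the ring, one from each methylene carbon.
B: What do we follow along the path?
A: Those three bonds and the energy. By bond order is meant the Wiberg bond order in the IAO basis, by charge the IAO charge. Barriers are counted from the minimum at the reactant end of the path; unless something else is named they are given in electronic energy, in the gas phase, at B3LYP-D3(BJ)/def2-SVP.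
B: Start with H3 and H7 then.
A: 1% into the stretch of the path in which the bonds change, the electronic energy at B3LYP-D3(BJ)/def2-SVP in the gas phase stands at 19.8 kcal/mol above the minimum at the reactant end of the path; H3-H7 is 1.62 Å long (bond order 0.04), H3-C3 is 1.15 Å long (0.87), C7-H7 is 1.15 Å long (0.86).
B: Do C7-H7 and H3-C3 change together or one after the other?
A: Along the path C7-H7 and H3-C3 change together.
B: Where does the transition state for losing H3 and H7 lie?
A: The transition state lies at 35% of the stretch of the path in which the bonds change. Judged by how far the bond changes have come, the transition state is central.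
B: Of C7-H7 and H3-C3, which is further along at the transition state?
A: C7-H7 and H3-C3 are about equally far along at the transition state.
B: How high is the barrier to losing H3 and H7?
A: The loss of H3 and H7 costs a barrier in electronic energy above the minimum at the reactant end of the path at B3LYP-D3(BJ)/def2-SVP in the gas phase that comes to 45.3 kcal/mol. Beside it stands a barrier in electronic energy above the minimum at the reactant end of the path at ωB97M-V/def2-TZVP//B3LYP-D3(BJ)/def2-SVP in the gas phase that comes to 49.3 kcal/mol.
B: And H3-H7, H3-C3 and C7-H7 at the transition state?
A: 35% into the stretch of the path in which the bonds change, the electronic energy at B3LYP-D3(BJ)/def2-SVP in the gas phase stands at 45.3 kcal/mol above the minimum at the reactant end of the path; H3-H7 is 1.03 Å long (bond order 0.43), H3-C3 is 1.50 Å long (0.46), C7-H7 is 1.51 Å long (0.45). The point at 35% of that stretch is not the path's end: its energy stands 47.5 kcal/mol above the minimum at the product end of the path. The calculation gives a reaction energy in electronic energy between the minima at the two ends of the path at B3LYP-D3(BJ)/def2-SVP in the gas phase that comes to -2.2 kcal/mol.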